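`C/[CH:5]=[CH:9]/[CH2:4][B-:3](F)(F)[N+:1](C1CC1)=[CH2:6]>>C[C@H:5]([CH2:6][N:1](C1CC1)[B:3](F)F)[CH:9]=[CH2:4]`

`COC(OC)[N+:1](=[CH2:6])[B-:3](F)(F)[CH2:4]/[CH:9]=[CH:5]/C>>COC(OC)[N:1]([CH2:6][C@H:5](C)[CH:9]=[CH2:4])[B:3](F)F`

As drawn, from left to right, either reaction is a transfer of the allyl group from boron to the imine carbon within the adduct of an allylborane with an imine, over a ring of six, giving an aminoborane.

One group separates the two structures: N1 carries a cyclopropyl ring in the cyclopropyl member, and in the dimethoxymethyl member it carries a dimethoxymethyl group, a carbon with one hydrogen and two methoxy groups. Everything else is shared. In each starting molecule, N1 bears the formal plus charge and is double-bonded to the methylene carbon C6. N1 is also bonded to B3, which bears the formal minus charge and two fluorines. B3 holds a four-carbon chain through its methylene carbon C4, and that chain contains a trans double bond between C9 and C5, with a methyl group on C5. The same bonds change in both members. C5-C6 forms and C4-B3 breaks. C5-C9 drops to a single bond, C9-C4 rises to a double bond, and N1-C6 drops to a single bond. N1 itself neither gains nor loses a neighbour; the changed group therefore sits next to C6, which gains a carbon partner, and next to B3, which loses one. Each product is a neutral aminoborane: N1 carries its group, B3 with its two fluorines, and C6. C6 is joined to C5, which now bears the methyl group, a hydrogen and a terminal vinyl group made of C9 and C4.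

The geometries come from the gas phase for both media; the numbers compared are electronic energies at B3LYP-D3(BJ)/def2-SVP; at 1.0 kcal/mol or less a gap counts as too close to call; either member's barrier starts from the reactant at its lowest located minimum. The members are compared by their boat transition states, and the chair ones are left out.

In the gas phase the barrier is 11.8 kcal/mol for the cyclopropyl member and 8.7 kcal/mol for the dimethoxymethyl member: the dimethoxymethyl member has the lower barrier, by 3.1 kcal/mol.

In a conductor-like polarizable continuum model of acetonitrile the calculation gives 14.6 kcal/mol for the cyclopropyl member and 10.8 kcal/mol for the dimethoxymethyl member, a gap of 3.8 kcal/mol with the dimethoxymethyl member as the lower.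

The change from the gas phase to the conductor-like model of acetonitrile moves the cyclopropyl member's barrier by +2.8 kcal/mol and the dimethoxymethyl member's by +2.1 kcal/mol; the gap, the dimethoxymethyl member's barrier less the cyclopropyl member's, goes from -3.1 kcal/mol to -3.8 kcal/mol: a move of 0.7 kcal/mol.

With 213 pairs of 158 reactions of this class counted, a barrier's move has a median size of 2.0 kcal/mol, a gap's move one of 0.5 kcal/mol, and eight of ten gaps move by no more than 1.0 kcal/mol; of the 136 pairs with a called gap in the gas phase the order is the same in the conductor-like model of acetonitrile for 119, the other way round for none and too close to call for 17; the class's count takes in this pair too.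

For a further pair of this class, the gap in the gas phase stands for the gap in the conductor-like model of acetonitrile, give or take 1.0 kcal/mol in eight cases of ten; a single barrier is another matter: its median move, 2.0 kcal/mol, is at least twice the gap's, 0.5 kcal/mol; these numbers leave aside how near the continuum model comes to the truth.

With 0.7 kcal/mol, the move of this pair's gap lies within the allowance of 1.0 kcal/mol; the dimethoxymethyl member has the lower barrier in the gas phase and in the conductor-like model of acetonitrile alike: the order holds.

How often such an estimate holds was counted on some computed cases of the class; for further cases it may hold less often.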